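The forecaster could see the structures, the bonds that change, the level and the medium; it could see no number of the calculation. The step as drawn is `C[C:6]1(C)[C:8](=O)[CH:9]=[C:1]1Cl>>C[C:6](C)=[C:1](Cl)[CH:9]=[C:8]=O`.

As drawn, from left to right, this step is an electrocyclic ring opening of a cyclobutenone to a vinylketene.

What stands in the drawing? The reactant is a four-membered ring. Its ring atoms are C6, C8, C9 and C1. C6 carries two methyl groups, C8 is the carbonyl carbon, and C1 carries the chlorine and is doubly bonded to C9. C8-C6 breaks. C1-C6 rises to a double bond, C8-C9 rises to a double bond, and C9-C1 drops to a single bond. In the product C6 ends as an alkene carbon with its two methyl groups, and C8 as the central carbon of a ketene.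

How high should the barrier be? The forecaster reasoned that the two methyl groups on C6 would be better accommodated on a planar alkene carbon, and that they would lower the barrier relative to an unsubstituted ring. It reasoned that the lone pairs of the chlorine on C1 could conjugate with the developing diene-like array and give a further easing. The forecaster expected a barrier a little below that of the unsubstituted parent.

How long should the breaking bond be? The forecaster expected C8-C6 to be stretched beyond a normal single bond at the transition state. It expected the two carbons to stay short of their separation in the product, with the ring still partly closed.

What should the transition state look like? The forecaster expected release of the ring to make the opening exergonic. It judged the driving force moderate because the product would be a reactive ketene. It concluded that bonding changes partway complete and this moderate driving force should give a central transition state.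

How high is the climb in the calculation? The level is ωB97M-V/def2-TZVP//B3LYP-D3(BJ)/def2-SVP in the gas phase and the energies are given in free energy (harmonic, 1 atm), unless something else is named; a barrier is counted from the minimum at the reactant end of the path. The opening faces a 27.8 kcal/mol barrier in free energy (harmonic, 1 atm) above the minimum at the reactant end of the path at ωB97M-V/def2-TZVP//B3LYP-D3(BJ)/def2-SVP in the gas phase. The blind forecast of 27.0 kcal/mol for the barrier in free energy (harmonic, 1 atm) above the minimum at the reactant end of the path at ωB97M-V/def2-TZVP//B3LYP-D3(BJ)/def2-SVP in the gas phase was 0.8 kcal/mol too low, which counts as a hit.

The step comes with a reaction energy of -1.4 kcal/mol in free energy (harmonic, 1 atm) between the minima at the two ends of the path at ωB97M-V/def2-TZVP//B3LYP-D3(BJ)/def2-SVP in the gas phase. The path has a single stage.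

How far do the two carbons of the breaking bond separate? The optimised structures have a C8-C6 distance of 1.58 Å at the reactant end of the path and a C8-C6 distance of 2.11 Å at the transition state. The forecast of 2.10 Å for C8-C6 was 0.01 Å too short, which counts as a hit.

What happens to the electrons along the way? The charges are IAO charges and the bond orders are of Wiberg's kind, in the IAO basis, at B3LYP-D3(BJ)/def2-SVP. The calculation has C8 with a charge of 0.37 e at the reactant end of the path and C8 with a charge of 0.39 e at the transition state. On the other side of the breaking bond stand C6 with a charge of 0.00 e at the reactant end of the path and C6 with a charge of -0.04 e at the transition state.

How far have the bonds come? The breaking bond shows a bond order of 0.39 for C8-C6, and C8-C6 has covered 59% of the way to its product bond order. Along the chain of carbons the computed structure has a bond order of 1.34 for C8-C9, a bond order of 1.29 for C1-C6 and a bond order of 1.38 for C9-C1.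

Now the position of the saddle point on the path: the blind forecast that the transition state would be central holds: the transition state is central.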